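For the step `C[C:7]([CH3:8])=[CH:4][N-:10][N+:1]#[C:2]c1ccccc1>>C[C:7](=[CH2:8])/[CH:4]=[N:10]\[N:1]=[CH:2]\c1ccccc1`, which bonds change, and how is its reaction energy corrected between two kinds of energy? One bond has to be made, H8-C2, and one has to be broken, H8-C8.

As drawn, from left to right, this step is a [1,6] shift of hydrogen from a methyl group, cis to the dipole on the far carbon of the vinyl group, to the nitrile carbon of an N-vinyl nitrile imine, giving an azine. This shift is one of two rival steps of this nitrile imine, and this calculation does not show it to beat the other, ring closure to a 4H-pyrazole.

The reactant `C[C:7]([CH3:8])=[CH:4][N-:10][N+:1]#[C:2]c1ccccc1` is a nitrile imine whose dipole is the run C2, N1, N10, with a formal plus charge on N1 and a formal minus charge on N10. C2 bears the phenyl group, and N10 bears the vinyl group, C4 and C7, whose far carbon C7 carries two methyl groups. C8 is the carbon of the methyl group that gives up H8. The product `[CH2:8]=[C:7](C)/[CH:4]=[N:10]\[N:1]=[CH:2]\c1ccccc1` is an azine with no formal charge, and each side is a single molecule, the two being isomers. Counted along the chain from the carbon that gives up H8 to the carbon that takes it, the atoms are C8, C7, C4, N10, N1 and C2: six in all. On the product side C2 holds the former H8 beside the phenyl group, and C8 is a methylene end. C8-C7 rises to a double bond. C7-C4 drops to a single bond. C4-N10 rises to a double bond. N1-C2, drawn triple in the reactant, drops to a double bond.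

Energies, geometries and harmonic frequencies alike come from B3LYP-D3(BJ)/def2-SVP, gas phase; in this class one molecule becomes another; both reaction energies are taken between the reactant and the product, each at its lowest located minimum, the reactant side's energy being taken off the product side's; free energies are for ideal gases at 298.15 K, each species at 1 atm; the entropy term of a correction is minus that temperature times the change of entropy, so a loss of entropy gives it a plus sign. This step has an electronic reaction energy of -23.5 kcal/mol; in free energy it stands at -21.3 kcal/mol: a correction of +2.2 kcal/mol. By itself the entropy term is +2.0 kcal/mol: no molecule is gained or lost, so almost none of the free motion becomes vibration, or vibration free motion; zero-point energy and thermal enthalpy make up the other +0.2 kcal/mol of the correction. Leaving the class aside and counting all 17,607 computed steps in which one molecule becomes another, none larger than 26 non-hydrogen atoms, the median of the corrections is +0.1 kcal/mol and four in five fall between -1.6 kcal/mol and +3.1 kcal/mol; without a class to go by, the rule by the count of molecules gives the estimate: the electronic reaction energy itself, with a margin of 3.0 kcal/mol. Counting this class alone, 99 steps give a median correction of +1.4 kcal/mol, four in five between +0.6 kcal/mol and +2.5 kcal/mol; the step told here stands inside that range. With the class known, add 1.4 kcal/mol to a further step's electronic reaction energy to get the one in free energy, with a margin of 1.1 kcal/mol, and at least four in five of the counted corrections lie that near the median; what the margin covers is the correction's spread, not the error of a reaction energy; 1.1 kcal/mol on a median correction of 1.4 kcal/mol: more than half: what the class adds for a further step is the direction of the correction more than a number. Worked on this step, the rule by the count of molecules keeps -23.5 kcal/mol; the calculation has -21.3 kcal/mol; the two lie 2.2 kcal/mol apart, inside the count's margin of 3.0 kcal/mol. With the class's median instead, -23.5 kcal/mol plus 1.4 kcal/mol makes -22.1 kcal/mol, 0.8 kcal/mol away from the computed -21.3 kcal/mol, inside the class's margin of 1.1 kcal/mol; of the two the class's rule lands nearer.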